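Let us put the step on the board and look at it the way somebody does who has only the structures: `Fc1ccccc1[C@:9]12O[C@H:4]([CH:6]=[CH:3]1)[C:7](C(F)(F)F)=[C:5]2C(F)(F)F>>Fc1ccccc1-[c:9]1o[cH:4][c:7](C(F)(F)F)[c:5]1C(F)(F)F.[CH:3]#[CH:6]`. The forecaster pictured the bicyclic reactant shedding its two-carbon bridge in one concerted motion. As drawn, from left to right, this step is a retro-Diels-Alder loss of an alkyne from a 7-oxanorbornadiene to a furan.

Before we follow that thought, let us read the drawing together. Three bridges span the bridgeheads C9 and C4: the oxygen, the pair C3 and C6, and the pair C5 and C7. C3 and C6 are joined by a double bond and carry hydrogen alone. C5 and C7 are also joined by a double bond, and each of them carries a trifluoromethyl group. C9 carries the fluorophenyl group, while C4 carries a hydrogen. The bonds that break are C9-C3 and C4-C6, and the pair C3 and C6 leaves as acetylene. The oxygen, C9, C5, C7 and C4 stay behind as the ring of the furan.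

Now back to the forecaster, and let us take the barrier to begin with. The forecaster reasoned that the oxygen bridge should weaken the two bridging bonds. It expected the furan to be a good fragment to leave behind. The forecaster argued that breaking two carbon-carbon single bonds should still demand a good deal of energy, and it concluded with a figure for the barrier on that reasoning.

Then come the two lengths. The forecaster judged that the trifluoromethyl groups would take no direct part in the breaking bonds. The fluorophenyl group was thought to matter more. The forecaster reasoned that this group could stabilize electron deficiency or radical character on C9 by conjugation. It expected C9-C3 to be stretched further than C4-C6 at the transition state, with hydrogen alone on C4. Both bonds should be stretched well beyond a normal single bond. The transition state itself should sit in the central region.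

With that reasoning on the board, we turn to the calculation. We begin with the bond at the bridgehead that carries the fluorophenyl group. The optimised structures take us from C9-C3 at 1.55 Å at the reactant end of the path to C9-C3 at 2.21 Å at the transition state. The forecast of 2.28 Å for C9-C3 was 0.07 Å too long, which counts as a hit.

The other bridge bond comes next. Here the computed path runs from C4-C6 at 1.55 Å at the reactant end of the path to C4-C6 at 2.04 Å at the transition state. The forecast of 2.12 Å for C4-C6 was 0.08 Å too long, which counts as a hit. Side by side, C4-C6 at the transition state, 2.04 Å, is shorter than C9-C3, 2.21 Å.

Lengths are one measure, and we want a second one now. By bond order is meant the Wiberg bond order in the IAO basis, by charge the IAO charge, at B3LYP-D3(BJ)/def2-SVP. The computed structure has C9-C3 with a bond order of 0.36 at the transition state and C4-C6 with a bond order of 0.44. Next to them stand C9-C5 with a bond order of 1.24, C7-C4 with a bond order of 1.24 and C5-C7 with a bond order of 1.49. The departing pair of carbons shows C6-C3 with a bond order of 2.46.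

How far along the way does that put the two breaking bonds? C9-C3 has made 62% of its change in bond order, and C4-C6 has made 54% of its change in bond order. On average the two breaking bonds stand at 58% of their change in bond order. The blind forecast that the transition state would be central holds: the saddle point is central. The path has a single stage.

That leaves the energy, which we have kept for the end of the board. Barriers are counted from the reactant at its lowest located minimum; unless something else is named they are given in electronic energy, in the gas phase, at M06-2X/def2-TZVP//B3LYP-D3(BJ)/def2-SVP. For the two sides of the step, the calculation arrives at a reaction energy in electronic energy between the separate, relaxed molecules of the two sides at M06-2X/def2-TZVP//B3LYP-D3(BJ)/def2-SVP in the gas phase that comes to 9.2 kcal/mol. For the climb itself, we write down a barrier in electronic energy above the reactant at its lowest located minimum at M06-2X/def2-TZVP//B3LYP-D3(BJ)/def2-SVP in the gas phase that comes to 37.4 kcal/mol. The blind forecast of 31.0 kcal/mol for the barrier in electronic energy above the reactant at its lowest located minimum at M06-2X/def2-TZVP//B3LYP-D3(BJ)/def2-SVP in the gas phase was 6.4 kcal/mol too low.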